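The bonds to be made and broken are named by the labels in `C/N=[C:7](/N)[C:6](=[O:2])[CH:5](C)C>>[O+:2]#[C-:6].C/N=[C:7](/N)[CH:5](C)C`: C5-C7 forms, C5-C6 breaks and C6-C7 breaks. A carbon-carbon bond forms, two carbon-carbon bonds break and a carbon-oxygen double bond becomes a triple bond: this step and the other members of its class, steps that start from one molecule, taken from two public data sets and computed anew, share this pattern of bonds. For the class it counts which bonds change and which of them share an atom, nothing else in the molecule; no member has more than 10 non-hydrogen atoms. The reactant is a single open-chain molecule in which a carbonyl carbon, C6, stands between two other carbons. On one side lies C7, the amidine carbon, which carries a double bond to a nitrogen bearing a methyl group and a single bond to an amino nitrogen. On the other side lies C5, a methine carbon bearing one hydrogen and two methyl groups. O2 is the carbonyl oxygen and has no other neighbour. C6 is bonded to three atoms, all of them labelled, and it is the one carbon that leaves the chain, taking O2 with it. The departing pair is carbon monoxide, `[C-:6]#[O+:2]`, with a triple bond between C6 and O2, a formal negative charge on C6 and a formal positive charge on O2. The new bond in the other product, `C/N=C(/N)C(C)C`, joins the methine carbon directly to the amidine carbon. At the saddle point three of the four labelled atoms form a ring, and the other labelled atom lies outside it. Counted from the minimum at the reactant end of the path: electronic energies, gas phase, geometries from B3LYP-D3(BJ)/def2-SVP throughout. Between M06-2X/def2-TZVP and ωB97M-V/def2-TZVP this step's barrier moves by +1.8 kcal/mol: from 84.9 kcal/mol to 86.7 kcal/mol. Of its class 37 steps are computed alike: for them that move has a median of +1.3 kcal/mol, and eight of ten lie between 0.0 kcal/mol and +2.0 kcal/mol: this step lies inside that span. An estimate for a next step of the class computed alike: its barrier at M06-2X/def2-TZVP and the class's median on top, 1.3 kcal/mol either way, for the barrier at ωB97M-V/def2-TZVP; eight of ten or more of the counted steps bear that out. Left as it stands, this step's 84.9 kcal/mol at M06-2X/def2-TZVP lies 1.8 kcal/mol from its barrier at ωB97M-V/def2-TZVP; adding the median gives 86.2 kcal/mol and leaves 0.5 kcal/mol: within the allowance. This step is itself among the 37 steps counted.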